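One bond has to form in `CC(C)=CCc1c(OC[CH:5]=[CH2:6])[c:1]c2c([C@@H]3Oc4c([C@@H]3CO2)ccc2OC(C)(C)C=Cc24)c1OC>>[CH2:6]1[c:1]2c(OC[CH:5]1)c(c(OC)c1[C@H]3[C@H](c4ccc5c(c4O3)C=CC(C)(C)O5)COc12)CC=C(C)C`: C6-C1. No bond breaks as drawn, and C6-C5 drops to a single bond. The drawing shows a closure of a six-membered ring by an aryl radical at an allyl group. In the reactant, C1 is the ring carbon that carries the unpaired electron. One neighbour of C1 bears the allyloxy oxygen, and the other neighbour bears the oxygen of the fused ring. The allyloxy oxygen is tied through a methylene group to C5, and C6 is the terminal methylene carbon of the alkene. The next ring carbon beyond the allyloxy position bears the prenyl group, and the carbon after that bears the methoxy group. In the product, C6 is bonded to C1 and C5 carries the unpaired electron as drawn. Three questions arise from these drawings. How far apart are C6 and C1 at the saddle point? How long is C6-C5 there, set beside the alkene of the reactant? How high is the barrier, and what energy separates the two sides?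

The alkene of the reactant has C6-C5 at 1.32 Å at the reactant end. For the two bonds in question, the calculation gives C6-C1 measuring 2.36 Å in the transition state and C6-C5 at 1.34 Å at the transition state. The new ring carries a C6-C1 distance of 1.51 Å at the end of the path and C6-C5 at 1.48 Å in the path's last minimum. Now the energies. The origin of energies and coordinates is OrbMol v2, which is a neural network potential. For all that follows, values are gas-phase electronic energy, counted from the minimum on the reactant side. The ring closure has a barrier that comes to 5.6 kcal/mol. Its balance is a reaction energy of -42.2 kcal/mol from one end of the path to the other. The path began from a single initial conformer. The potential was built to copy ωB97M-V in def2-TZVPD.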